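From `C=[CH:4][O:9]O.N[CH:7]=[O:1]>>C=[CH:4][O:1][CH:7](N)[O:9]O`, C7-O9 and O1-C4 must form and C4-O9 must break. This step is classed by the bonds that change in it: two carbon-oxygen bonds form, a carbon-oxygen bond breaks and a carbon-oxygen double bond becomes a single bond; the other members are steps that start from two molecules, taken from a public data set and computed anew, that share this pattern. Of a structure only the changing bonds, and which of them have an atom in common, decide on membership; 10 non-hydrogen atoms is the largest member's size. One molecule, `C=[CH:4][O:9]O`, is vinyl hydroperoxide: C4 is the inner carbon of the vinyl group, carrying one hydrogen, a double bond to a methylene end and a single bond to O9, and O9 in turn carries the terminal hydroxyl oxygen of the peroxide link. The other molecule, `N[CH:7]=[O:1]`, is formamide: C7 carries one hydrogen, an amino group and a double bond to O1, and O1 is a terminal carbonyl oxygen. C7-O1 drops to a single bond. At the saddle point C4, O9, C7 and O1 form a ring of four atoms, alternating carbon and oxygen. In the product, `C=[CH:4][O:1][CH:7](N)[O:9]O`, C7 bears one hydrogen, the amino group, O1 and O9, all by single bonds. O1 is now an ether oxygen between C7 and C4, C4 bears O1 in the place of O9, and O9 is now the inner oxygen of a hydroperoxy group on C7. Gas phase, electronic energies, barriers from the separated molecules; the geometries come from B3LYP-D3(BJ)/def2-SVP. Between M06-2X/def2-TZVP and ωB97M-V/def2-TZVP this step's barrier moves by -1.9 kcal/mol: from 66.3 kcal/mol to 64.4 kcal/mol. Of its class 102 steps are computed alike: for them that move has a median of -2.1 kcal/mol, and eight of ten lie between -3.4 kcal/mol and -1.1 kcal/mol: this step lies inside that span. For a next step of this class computed alike, add the class's median to its barrier at M06-2X/def2-TZVP and allow 1.3 kcal/mol either way for the barrier at ωB97M-V/def2-TZVP: the sum lay that near in eight of ten or more of the steps counted. Left as it stands, this step's 66.3 kcal/mol at M06-2X/def2-TZVP lies 1.9 kcal/mol from its barrier at ωB97M-V/def2-TZVP; once the median is added the distance is 0.2 kcal/mol (the sum: 64.2 kcal/mol): within the allowance. The 102 steps counted include this step.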